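`[CH:8]#[N+:3][S-:9].CC(C)O[CH:1]=[C:7](C)C`

Let's start with what you can read off the drawing. The smaller molecule is a chain of three atoms: C8 carries one hydrogen and is bonded to N3, and N3 is bonded to S9. N3 bears the formal positive charge, S9 the formal negative one. In the other molecule, C1 and C7 share a double bond. C1 carries one hydrogen and the isopropoxy group, attached through its oxygen, while C7 carries two methyl groups and no hydrogen. Here is the reaction as drawn: `[CH:8]#[N+:3][S-:9].CC(C)O[CH:1]=[C:7](C)C>>CC(C)O[C@H:1]1[S:9][N:3]=[CH:8][C:7]1(C)C`.

The step drawn here, read from left to right, is a 1,3-dipolar cycloaddition of a nitrile sulfide to an alkene.

Now read the changes off the two sides. Two bonds form: C8-C7 and S9-C1. You can see that each end of the chain meets one end of the double bond, with the carbon holding the two methyl groups going to C8 and the carbon holding the oxygen going to S9. C7-C1 drops to a single bond, and C8-N3, drawn triple on the left, is drawn double on the right. The product as drawn holds a five-membered ring with one sulfur, one nitrogen and three carbons.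

Keep two conventions in mind from here on. Unless something else is named, an energy here is an electronic energy at B3LYP-D3(BJ)/def2-SVP in the gas phase, and a barrier is counted from the complex of the two partners. Also, by bond order is meant the Wiberg bond order in the IAO basis.

Now you walk the path from the reactant end. Keep your eye on the pairs C8-C7 and S9-C1. 1% into the stretch of the path in which the bonds change, the electronic energy at B3LYP-D3(BJ)/def2-SVP in the gas phase stands at 6.1 kcal/mol above the complex of the two partners; C8-C7 is 2.57 Å long (bond order 0.07), S9-C1 is 3.28 Å long (0.04).

Where does the transition state lie? The transition state lies at 21% of the stretch of the path in which the bonds change. Judged by how far the bond changes have come at the transition state, 25% on average (under 40% early, over 60% late), the transition state is early; the per cent of the stretch says where it lies on the way, which is another measure.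

How high is the barrier? The calculation gives a barrier in electronic energy above the complex of the two partners at B3LYP-D3(BJ)/def2-SVP in the gas phase that comes to 9.5 kcal/mol, and next to it stands a barrier in electronic energy above the complex of the two partners at ωB97M-V/def2-TZVP//B3LYP-D3(BJ)/def2-SVP in the gas phase that comes to 13.8 kcal/mol.

Do C8-C7 and S9-C1 form together, or one after the other? Along the path S9-C1 lags behind C8-C7. The path has a single stage.

Now return to the atoms C8, C7, S9 and C1. 76% into the stretch of the path in which the bonds change, the electronic energy at B3LYP-D3(BJ)/def2-SVP in the gas phase stands at 16.0 kcal/mol below the complex of the two partners; C8-C7 is 1.55 Å long (bond order 0.92), S9-C1 is 2.46 Å long (0.65).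

The point at 76% of that stretch is not the path's end: its energy stands 20.3 kcal/mol above the minimum at the product end of the path. The step carries a -36.3 kcal/mol reaction energy in electronic energy between the minima at the two ends of the path at B3LYP-D3(BJ)/def2-SVP in the gas phase. On the same geometries the more reliable ωB97M-V/def2-TZVP gives this step a reaction energy of -45.5 kcal/mol.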